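A forecaster working blind had the drawn structures of this step in front of it, together with the bonds that change, the level and the medium, and none of the calculation's numbers. It had no barrier, no distance and no orbital energy to work from, so anything it said on those matters rested on the drawing alone. The step as drawn is `C1CC1[C:7]([CH:2]=[C:5]=[O:10])=[O:9].CO[C:4]#[CH:6]>>CO[c:4]1[o:9][c:7](C2CC2)[cH:2][c:5](=[O:10])[cH:6]1`. The step drawn here, read from left to right, is a [4+2] cycloaddition of an alpha-oxoketene with an alkyne to a 4H-pyran-4-one. Partner A is `[O:10]=[C:5]=[CH:2][C:7](=[O:9])C1CC1`, which bears C2, C5, C7, O9 and O10, and partner B is `[CH:6]#[C:4]OC`, which bears C4 and C6.

The drawing can be read closely before anything is computed. In partner A, O9 is the carbonyl oxygen on C7, C7 also carries the cyclopropyl ring, and C2 links C7 to the ketene carbon C5, which bears O10. In partner B, C4 carries the methoxy group and C6 carries the terminal hydrogen. Two bonds form, O9-C4 and C5-C6. The product holds a six-membered ring with one oxygen in it. Two questions stand open at this stage: how far each new bond has come at the saddle point, and how high that point lies.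

The forecaster reasoned that C5 would be strongly electrophilic and that the methoxy group would push electron density onto C6. It expected C6 to reach for C5 and O9 to close onto an electron-depleted C4. The forecaster concluded that so polarised a pairing should make the transition state very asynchronous. C5-C6 should have come a good way in, while O9-C4 should stay at a much greater distance. The forecaster argued that ketenes were very reactive cycloaddition partners and that the alkyne was a well-matched donor; the forecaster inferred its barrier from these two points. The forecaster reasoned that the energy of ring closure would not yet be felt at the saddle point. It concluded that the transition state would be early.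

The calculation can now be taken point by point, and the frontier orbitals of the two partners come first. Partner B has the HOMO of partner B at -6.6 eV at B3LYP-D3(BJ)/def2-SVP, and partner A has the LUMO of partner A at -1.7 eV at B3LYP-D3(BJ)/def2-SVP. The gap from the HOMO of partner A to the LUMO of partner B at B3LYP-D3(BJ)/def2-SVP, 8.4 eV, is larger than the gap from the HOMO of partner B to the LUMO of partner A at B3LYP-D3(BJ)/def2-SVP, 5.0 eV.

The geometry of the saddle point is the next matter. This structure is a true saddle point, with a single imaginary frequency of 245i cm-1. The optimised structure has C5-C6 measuring 2.10 Å at the transition state. The forecast of 2.15 Å for C5-C6 is 0.05 Å longer than the calculated value and counts as a hit. The oxygen end of the new ring has O9-C4 measuring 2.66 Å. The forecast of 2.75 Å for O9-C4 is 0.09 Å longer than the calculated value and counts as a hit. At the other extreme stands the closed ring, with C5-C6 measuring 1.46 Å at the product end of the path and O9-C4 measuring 1.35 Å.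

Distances alone leave the electronic side of the structure open. Charges are IAO charges and bond orders are Wiberg bond orders in the IAO basis, at B3LYP-D3(BJ)/def2-SVP. The bond order of O9-C4 at the transition state, 0.02, is smaller than that of C5-C6, 0.31. C5-C6 has covered 28% of the way to its product bond order at the transition state, and O9-C4 has covered 2% of the way to its product bond order. The two forming bonds have made 15% of their change in bond order on average. The blind forecast that the transition state would be early holds: the saddle point is early.

The remaining bonds of the reacting ring can be read at the same point. Partner A has a C7-C2 bond order of 1.17 at the transition state, a C2-C5 bond order of 1.48 and an O9-C7 bond order of 1.64. The carbons of partner B and the ketene carbonyl show a C4-C6 bond order of 2.40 and an O10-C5 bond order of 1.94. The motion across the saddle point can be read as well: C5-C6 makes up 96% of the stretching of the two forming bonds in the imaginary mode, and O9-C4 makes up 4% of the stretching of the two forming bonds in the imaginary mode.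

The energy remains to be stated. What follows is electronic energy at ωB97M-V/def2-TZVP on geometries from B3LYP-D3(BJ)/def2-SVP in the gas phase wherever nothing else is named, with each barrier counted from the complex of the two partners. For the step as a whole, the calculation has a reaction energy of -61.2 kcal/mol in electronic energy between the minima at the two ends of the path at ωB97M-V/def2-TZVP//B3LYP-D3(BJ)/def2-SVP in the gas phase. To reach the saddle point the partners must pass a 16.3 kcal/mol barrier in electronic energy above the complex of the two partners at ωB97M-V/def2-TZVP//B3LYP-D3(BJ)/def2-SVP in the gas phase. The blind forecast of 11.0 kcal/mol for the barrier in electronic energy above the complex of the two partners at ωB97M-V/def2-TZVP//B3LYP-D3(BJ)/def2-SVP in the gas phase lies 5.3 kcal/mol under the calculated value.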